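`Br/[CH:9]=[CH:4]/[CH:5]=[CH:7]/CCC[CH:1]=[CH2:8]`

In the structures as drawn, bromine sits on C9, a three-carbon tether joins C7 to C1, and C1 carries the methylene end C8: `Br/[CH:9]=[CH:4]/[CH:5]=[CH:7]/CCC[CH:1]=[CH2:8]>>Br[C@@H:9]1[CH2:8][C@H:1]2CCC[C@@H:7]2[CH:5]=[CH:4]1`. C9, C4, C5 and C7 make up the conjugated diene, and C1 and C8 make up the alkene. The step drawn here, read from left to right, is an intramolecular Diels-Alder reaction. The new bonds C7-C1 and C9-C8 form in the same step. C7-C5, C4-C9 and C1-C8 each drop to a single bond, and C5-C4 rises to a double bond. The product has a five-membered ring fused to a six-membered ring, with bromine on the six-membered ring. The saddle point treated here has a trans ring fusion.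

From these structures alone, a forecast can be made. The forecaster reasoned that the alkene was unactivated and that bromine on C9 would neither speed nor hinder the approach much. It expected the barrier to be governed by lost conjugation and by the cost of folding a short tether. The forecaster argued that the trans arrangement would stretch the tether across the forming ring, and that this should push the barrier up a little. The forecaster reasoned that two pi bonds becoming two sigma bonds should make the reaction downhill. It expected the new rings and the trans fusion to give back a part of that.

The one saddle point can be quoted as several numbers, so the convention comes first. The level is ωB97M-V/def2-TZVP//B3LYP-D3(BJ)/def2-SVP in the gas phase, the energies are given in electronic energy and a barrier is counted from the reactant at its lowest located minimum, unless something else is named. On that footing the calculation yields a barrier that comes to 27.5 kcal/mol above the reactant at its lowest located minimum, in electronic energy at ωB97M-V/def2-TZVP//B3LYP-D3(BJ)/def2-SVP in the gas phase. The blind forecast of 27.0 kcal/mol for the barrier in electronic energy above the reactant at its lowest located minimum at ωB97M-V/def2-TZVP//B3LYP-D3(BJ)/def2-SVP in the gas phase came out 0.5 kcal/mol too low, which counts as a hit.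

Zero-point energy is the vibrational energy that a molecule retains at absolute zero. With that term included, the step shows a barrier that comes to 28.5 kcal/mol above the reactant at its lowest located minimum, in electronic energy with zero-point energy at ωB97M-V/def2-TZVP//B3LYP-D3(BJ)/def2-SVP in the gas phase. Enthalpy comes next, as a barrier that comes to 27.1 kcal/mol above the reactant at its lowest located minimum, in enthalpy at ωB97M-V/def2-TZVP//B3LYP-D3(BJ)/def2-SVP in the gas phase. Turning to free energy, the computed value is a barrier that comes to 31.7 kcal/mol above the reactant at its lowest located minimum, in free energy (harmonic, 1 atm) at ωB97M-V/def2-TZVP//B3LYP-D3(BJ)/def2-SVP in the gas phase. The treatment of low modes then enters, with a barrier that comes to 30.6 kcal/mol above the reactant at its lowest located minimum, in free energy (low modes after Grimme, 1 atm) at ωB97M-V/def2-TZVP//B3LYP-D3(BJ)/def2-SVP in the gas phase. A change of standard state gives a barrier that comes to 31.7 kcal/mol above the reactant at its lowest located minimum, in free energy (harmonic, 1 M) at ωB97M-V/def2-TZVP//B3LYP-D3(BJ)/def2-SVP in the gas phase. With both choices made, the step has a barrier that comes to 30.6 kcal/mol above the reactant at its lowest located minimum, in free energy (low modes after Grimme, 1 M) at ωB97M-V/def2-TZVP//B3LYP-D3(BJ)/def2-SVP in the gas phase. The same comparison can be made on the geometries' own energies. At B3LYP-D3(BJ)/def2-SVP in the gas phase, free energy (harmonic, 1 atm) in place of electronic energy raises the barrier, counted from the reactant at its lowest located minimum, by 4.2 kcal/mol. At B3LYP-D3(BJ)/def2-SVP in the gas phase, free energy (low modes after Grimme, 1 atm) in place of electronic energy raises the barrier, counted from the reactant at its lowest located minimum, by 3.1 kcal/mol. At B3LYP-D3(BJ)/def2-SVP in the gas phase, enthalpy in place of electronic energy moves the barrier, counted from the reactant at its lowest located minimum, by 0.4 kcal/mol: the two values count as about the same.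

The structures can also be kept while the method is exchanged. Keeping the structures of the saddle point and of the minima on both sides as B3LYP-D3(BJ)/def2-SVP gave them, the barrier in electronic energy above the reactant at its lowest located minimum in the gas phase is 23.0 kcal/mol at B3LYP-D3(BJ)/def2-SVP, 27.3 kcal/mol at M06-2X/def2-TZVP, 20.7 kcal/mol at PBE0-D3(BJ)/def2-SVP and 27.5 kcal/mol at ωB97M-V/def2-TZVP. From B3LYP-D3(BJ)/def2-SVP to M06-2X/def2-TZVP//B3LYP-D3(BJ)/def2-SVP the barrier, counted from the reactant at its lowest located minimum, rises by 4.3 kcal/mol; both barriers are in electronic energy in the gas phase. From B3LYP-D3(BJ)/def2-SVP to PBE0-D3(BJ)/def2-SVP//B3LYP-D3(BJ)/def2-SVP the barrier, counted from the reactant at its lowest located minimum, falls by 2.3 kcal/mol; both barriers are in electronic energy in the gas phase.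

The step leads on to the bicyclic product. The path ends with a reaction energy that comes to -41.6 kcal/mol between the minima at the two ends of the path, in electronic energy at ωB97M-V/def2-TZVP//B3LYP-D3(BJ)/def2-SVP in the gas phase. It also carries a reaction energy that comes to -38.4 kcal/mol between the minima at the two ends of the path, in electronic energy at B3LYP-D3(BJ)/def2-SVP in the gas phase. The step closes on a reaction energy that comes to -38.0 kcal/mol between the reactant and the product, each at its lowest located minimum, in electronic energy at ωB97M-V/def2-TZVP//B3LYP-D3(BJ)/def2-SVP in the gas phase. The blind forecast of -36.0 kcal/mol for the reaction energy in electronic energy between the reactant and the product, each at its lowest located minimum at ωB97M-V/def2-TZVP//B3LYP-D3(BJ)/def2-SVP in the gas phase came out 2.0 kcal/mol too high, which counts as a hit.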